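`COC(=O)C[C:2](CC(=O)OC)=[O+:8][O-:6].[OH2:9]`

Which bonds does this step make and break, and what does it come to in energy between its two sides? Two methylene groups sit on C2 of `COC(=O)C[C:2](CC(=O)OC)=[O+:8][O-:6]`, and each of them carries a methyl ester group. C2 is drawn with a double bond to O8, which bears a formal positive charge, and O8 is joined to O6, which bears a formal negative charge. The partner on the same side is one water molecule, `[OH2:9]`, whose O9 and H9 are the reacting atoms. The other side holds the single molecule `COC(=O)C[C:2](CC(=O)OC)([O:8][OH:6])[OH:9]`. As drawn, from left to right, this step is an addition of the O-H bond of a single water or alcohol molecule across a carbonyl oxide, computed in the gas phase. On the product side, O9-H9 is gone. Two bonds are new: C2-O9 forms at the carbon end of the three-atom unit, and O6-H9 forms at its oxygen end. C2-O8 drops to a single bond, which leaves C2 with four neighbours where the reactant has three. O8 and O6 are drawn without formal charge in the product. On C2, O9 now stands as a hydroxy group, and O8 with O6 and H9 makes a hydroperoxy group. The class is one in which two molecules become one; energies, geometries and harmonic frequencies alike come from B3LYP-D3(BJ)/def2-SVP, gas phase; a reaction energy here is the product side's energy less the reactant side's, taken between the separate, relaxed molecules of the two sides; each species counts as an ideal gas at 1 atm, 298.15 K. The electronic reaction energy of this step, -50.9 kcal/mol, becomes -34.7 kcal/mol in free energy: the correction amounts to +16.2 kcal/mol. Two molecules end as one, so free motion has turned into vibration: the entropy term alone comes to +12.6 kcal/mol; beside the entropy term stands +3.6 kcal/mol of zero-point energy and thermal enthalpy. Across all classes, over 22,021 computed steps in which two molecules become one (none larger than 28 non-hydrogen atoms), the middle one of the corrections is +18.1 kcal/mol; four in five stay between +16.1 kcal/mol and +19.7 kcal/mol; where no class is known, add 18.1 kcal/mol to the electronic reaction energy and keep a margin of 2.0 kcal/mol. That margin comes from the classes counted, most of them cycloadditions, and does not hold for every class: many steps that join two molecules add only about 15 kcal/mol. Within the class, over 95 counted steps, the correction has its median at +15.4 kcal/mol; +13.6 kcal/mol to +16.6 kcal/mol holds four of five; the step told here stands inside that range. With the class known, add 15.4 kcal/mol to a further step's electronic reaction energy to get the one in free energy, with a margin of 1.8 kcal/mol, as far as that range reaches from the median; a margin here is on the correction alone, not on the reaction energy's own accuracy. The coarser rule, worked on this step, gives -32.8 kcal/mol where the calculation has -34.7 kcal/mol: 1.9 kcal/mol apart, inside the coarser rule's margin of 2.0 kcal/mol. The class's rule yields -50.9 kcal/mol plus 15.4 kcal/mol, that is -35.5 kcal/mol, and leaves 0.8 kcal/mol to the computed -34.7 kcal/mol: inside the class's margin of 1.8 kcal/mol; on this step the class's rule is the closer of the two.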